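You are in the forecaster's seat today: it could see the structures, the bonds that change, the level, the medium and what was asked, and it could see no number of the calculation. Take the reaction as drawn: `C1C[C@H](N(C1)C(=O)[C@@H]1C[C@H](N)C[N:4]1CCC[CH2:6][Br:3])C#N>>O=C([C@H]1[N+:4]2(CCC[CH2:6]2)C[C@H](C1)N)N1CCC[C@H]1C#N.[Br-:3]`. As drawn, the step is a displacement of bromide by an amine of the same chain, which closes a ring. Read the structures with me. N4 stands in a ring that also bears the primary amino group and the amide carbonyl, and the chain on N4 carries Br3 on C6. The amide nitrogen belongs to a second ring, which bears the cyano group. N4-C6 forms and C6-Br3 breaks, so N4 carries a formal positive charge in the product, and Br3 leaves as bromide.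

What should make this step hard? The forecaster reasoned that two neutral groups become a cation and an anion, and that nothing in the gas phase would stabilise that separation of charge. What should make it easier? The forecaster thought the tether should bring N4 and C6 into a favourable closure. It judged that the tertiary N4 should be fairly nucleophilic. Departing bromide might also gain from electrostatic contact with the new ammonium centre. Against that, the adjacent amide carbonyl should weaken N4 slightly as a nucleophile. The forecaster concluded that these effects should balance at a single figure for the barrier. And the lengths? The forecaster pictured a late transition state. It reasoned that C6-Br3 should stretch strongly before the charges are stabilised, and that N4-C6 should be fairly short at that point.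

Now to the calculation. The source of the energies and geometries is a neural network potential, OrbMol v2. Barriers count from the starting minimum, in gas-phase free energy (298 K, 1 atm, Grimme's treatment of low modes). How high is the climb, then? The calculation shows a barrier of 24.3 kcal/mol. The blind guess of 22.0 kcal/mol for the barrier proved 2.3 kcal/mol too low. Next comes a -4.9 kcal/mol reaction energy, from one end of the path to the other, where the products lie together as an ion pair. A single starting conformer lies behind the barrier.

How far have the two bonds changed at the saddle point? Wiberg bond orders stem from GFN2-xTB. You get N4-C6 with a bond order of 0.32 at the saddle point and C6-Br3 with a bond order of 0.56. By these bond orders, the saddle point lies earlier than the late transition state that the forecaster pictured.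

Now the lengths, one bond at a time. Take the bond to bromine, with a C6-Br3 length of 1.95 Å at the path's reactant end. Beside it stands a C6-Br3 distance of 2.48 Å at the saddle point. The guess of 2.60 Å for C6-Br3 lay 0.12 Å too long. Now the bond to nitrogen, with N4-C6 of length 1.52 Å in the path's last minimum. Set against that, you have an N4-C6 length of 2.05 Å at the saddle. The forecast of 2.05 Å for N4-C6 proved right to the printed digit. The potential stands in for ωB97M-V with def2-TZVPD.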